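Which groups sit on the reacting atoms? The left side has two molecules, `C/[N:3]=[N+:8](\C)[N-:1]C(=O)C(F)(F)F` and `N#CC[CH:9]=[CH2:6]`, and the right side has one, `C[N:3]1[N:8](C)[N:1](C(=O)C(F)(F)F)[CH2:6][C@H:9]1CC#N`. The step drawn here, read from left to right, is a 1,3-dipolar cycloaddition of an azimine to an alkene.

What does the azimine carry on its three nitrogens? N3 and N8 each bear a methyl group, and N1 bears a trifluoroacetyl group, bound through its carbonyl carbon. N3 is joined to N8 by a double bond, and N8 is joined to N1 by a single bond. The formal charges are plus on N8 and minus on N1, and N3 has none.

What does the alkene carry? C9 bears one hydrogen and a cyanomethyl group, which is a methylene carbon with a cyano group on it. C6 is a methylene end with two hydrogens. A double bond joins C9 and C6.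

Which bonds are new on the product side? Two bonds form, N3-C9 and N1-C6. Each joins an outer nitrogen of the azimine to an alkene carbon: N3 to the carbon with the cyanomethyl group, N1 to the methylene end.

Which bonds are gone? No pair of atoms bonded on the left side stands unbonded on the right. N3-N8 drops to a single bond, and C9-C6 drops to a single bond.

What is the product? It is a ring of five atoms, three nitrogens and two carbons, in the order N3, N8, N1, C6, C9, with single bonds throughout the ring and no formal charges. C9 is drawn as a stereocentre.

Reaction energies are differences between the separate, relaxed molecules of the two sides; one set of geometries, optimised at B3LYP-D3(BJ)/def2-SVP, serves both levels; electronic energies in the gas phase are used throughout.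

This step's reaction energy is -46.9 kcal/mol at B3LYP-D3(BJ)/def2-SVP and -35.8 kcal/mol at B3LYP-D3(BJ)/def2-TZVP, a shift of +11.1 kcal/mol.

Among the 232 steps counted for this class, shifts run from +8.5 kcal/mol to +11.5 kcal/mol in eight cases of ten, with a median of +10.0 kcal/mol; this step is among those counted and lies inside that span.

For a further step of this class, add 10.0 kcal/mol to its reaction energy at B3LYP-D3(BJ)/def2-SVP to estimate the one at B3LYP-D3(BJ)/def2-TZVP, with a margin of 1.5 kcal/mol (how far the span above reaches from its median); such a margin covers the move from one level to the other and says nothing of the error left at the second.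

Applied to this step, the rule turns -46.9 kcal/mol into -36.9 kcal/mol (plus 10.0 kcal/mol), where B3LYP-D3(BJ)/def2-TZVP gives -35.8 kcal/mol, a gap of 1.1 kcal/mol, inside the margin.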